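`Fc1ccc([C:7]#[N+:1][O-:8])cc1.C[C:9](F)=[CH2:2]>>C[C@:9]1(F)[O:8][N:1]=[C:7](c2ccc(F)cc2)[CH2:2]1`

`C=C[C:7]#[N+:1][O-:8].C[C:9](F)=[CH2:2]>>C=C[C:7]1=[N:1][O:8][C@@:9](C)(F)[CH2:2]1`

Read from left to right, both reactions drawn here are of one class: each is a 1,3-dipolar cycloaddition of a nitrile oxide to an alkene.

The single change between the two structures is the group on C7: the 4-fluorophenyl member carries a benzene ring there, with a fluorine atom para to C7, and the vinyl member carries a two-carbon alkenyl group. That group is bonded directly to a reacting atom: C7 is one end of the nitrile oxide. In both nitrile oxides, C7 is joined by a triple bond to N1, which bears a positive formal charge, and N1 is joined to O8, which bears a negative one. The alkene partner is the same in both members: C2 is its methylene end, and C9, double-bonded to C2, carries a methyl group and a fluorine atom. Two bonds form, C7-C2 and O8-C9, and neither reaction has a bond drawn as breaking. In the same step, C7-N1 drops to a double bond and C2-C9 drops to a single bond. Each product is a five-membered ring running through O8, N1, C7, C2 and C9. The changed group stays on C7, now a ring carbon, and the methyl group and fluorine atom stay on C9, which is bonded to the ring oxygen O8.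

A barrier means, for both members, the height above the separated molecules; the geometries come from B3LYP-D3(BJ)/def2-SVP for both levels; electronic energy and the gas phase apply to every barrier here; which barrier is the lower is said only for gaps over 1.0 kcal/mol.

At B3LYP/def2-SVP, the 4-fluorophenyl member has a barrier of 16.1 kcal/mol and the vinyl member one of 14.9 kcal/mol; the gap is 1.2 kcal/mol, and the lower barrier is the vinyl member's.

The barriers at B3LYP-D3(BJ)/def2-SVP are 9.8 kcal/mol for the 4-fluorophenyl member and 9.0 kcal/mol for the vinyl member; the gap, 0.8 kcal/mol, is too close to call.

The 4-fluorophenyl member's barrier moves by -6.3 kcal/mol from B3LYP/def2-SVP to B3LYP-D3(BJ)/def2-SVP, the vinyl member's by -5.9 kcal/mol; the gap, the vinyl member's barrier less the 4-fluorophenyl member's, goes from -1.2 kcal/mol to -0.8 kcal/mol: a move of 0.4 kcal/mol.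

Taking the counted pairs of the class together, 781 pairs of 884 reactions, a barrier's move has a median size of 7.6 kcal/mol, a gap's move one of 0.5 kcal/mol, and eight of ten gaps move by no more than 1.2 kcal/mol; where the gap is called at B3LYP/def2-SVP, in 420 pairs, the order holds at B3LYP-D3(BJ)/def2-SVP in 353, turns in 8 and is too close to call in 59; the count takes in this pair too.

Where a further pair of the class comes in, the estimate of the gap at B3LYP-D3(BJ)/def2-SVP is the gap at B3LYP/def2-SVP, to within 1.2 kcal/mol in eight cases of ten; a single barrier is another matter: its median move, 7.6 kcal/mol, is at least twice the gap's, 0.5 kcal/mol; what is counted is what the change of level does to a pair's gap, not the error of either level.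

The gap of this pair moves by 0.4 kcal/mol, which lies within the 1.2 kcal/mol that covers eight cases of ten; the pair's order, called at B3LYP/def2-SVP, comes too close to call at B3LYP-D3(BJ)/def2-SVP.

How often such an estimate holds was counted on some computed cases of the class; for further cases it may hold less often.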